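Which bonds have to be made and broken? Start from the reaction as drawn: `CCC[C:7]([C-:4](C(F)(F)F)[N+:5](C)=[CH2:8])=[O:9]>>CCC[C:7]1=[C:4](C(F)(F)F)[N:5](C)[CH2:8][O:9]1`.

The step drawn here, read from left to right, is a ring closure of an acyl azomethine ylide to a 4-oxazoline.

C8-O9 is the bond to be made, and none has to be broken. What do you have on the left? C4 carries the negative formal charge and its neighbour N5 the positive one. N5 also bears a methyl group and is double-bonded to C8, a methylene end. C4 bears a trifluoromethyl group and is joined to C7, a carbonyl carbon that holds a propyl group and is double-bonded to O9. Where does the new bond reach? It runs from the methylene end C8 to the carbonyl oxygen O9, and C8-O9 closes a five-membered ring of C4, N5, C8, O9 and C7. What else changes in the drawing? N5-C8 drops to a single bond, C7-O9 drops to a single bond, and C4-C7 rises to a double bond. The product carries no formal charges.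

On geometries from B3LYP-D3(BJ)/def2-SVP throughout: electronic energies in the gas phase, with barriers from the reactant at its lowest located minimum.

Between B3LYP-D3(BJ)/def2-SVP and B3LYP-D3(BJ)/def2-TZVP this step's barrier moves by -1.1 kcal/mol: from 3.5 kcal/mol to 2.4 kcal/mol.

Computed alike, 55 steps of its class show a median move of -0.4 kcal/mol; between -1.2 kcal/mol and +0.2 kcal/mol fall eight of ten moves: this step lies inside that span.

The class's median move, -0.4 kcal/mol, is slight, and the allowance is what counts; on a next step computed alike the B3LYP-D3(BJ)/def2-SVP barrier and the class's median together estimate the barrier that B3LYP-D3(BJ)/def2-TZVP would give, allowance 0.8 kcal/mol: for eight of ten or more of the counted steps the allowance was enough.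

Taken as it is, this step's barrier at B3LYP-D3(BJ)/def2-SVP misses the one at B3LYP-D3(BJ)/def2-TZVP by 1.1 kcal/mol; once the median is added the distance is 0.7 kcal/mol (the sum: 3.1 kcal/mol): within the allowance.

The 55 steps counted include this step.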